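`[N-:7]=[N+:4]=[O:5].COC(=O)[C:2](OC(C)=O)=[CH2:9]`

What happens to the bonds when nitrous oxide adds to this substituted alkene, and how high is the barrier?

Start with the ring of atoms in which the bonds change: at the saddle point the reacting atoms form a ring of five atoms, O5, N4, N7, C2 and C9, and all five carry their labels in the reaction as drawn, `[N-:7]=[N+:4]=[O:5].COC(=O)[C:2](OC(C)=O)=[CH2:9]>>COC(=O)[C@@:2]1(OC(C)=O)[N:7]=[N:4][O:5][CH2:9]1`.

As drawn, from left to right, this step is a 1,3-dipolar cycloaddition of nitrous oxide to an alkene.

Take the two molecules in turn. Nitrous oxide is a chain of three atoms, with N7 at one end, N4 in the middle and O5 at the other end. As drawn, N7 carries the negative formal charge, N4 carries the positive formal charge, and N4 is double-bonded to each of its neighbours. The alkene has its double bond between C2 and C9. C9 is a methylene end with two hydrogens. C2 has no hydrogen and bears two groups: a methyl ester group, attached through its carbonyl carbon, and an acetoxy group, attached through an oxygen. Both groups stand unchanged on the product side of the arrow.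

Now the changes. Two bonds form. O5-C9 forms, joining the oxygen end of nitrous oxide to the methylene end of the alkene. N7-C2 forms in the same step, joining the nitrogen end to the carbon that bears the two groups. O5-N4 drops to a single bond, and C9-C2 drops to a single bond. Between N7 and N4 the drawing has a double bond on both sides of the arrow, and the formal charges of nitrous oxide are gone from the product.

What is new in the product is a five-membered ring with one double bond, between N7 and N4, and a stereocentre at C2, which now bears N7, C9 and both of its groups.

Both barriers count from the separated molecules, at B3LYP-D3(BJ)/def2-SVP in the gas phase, with geometries and harmonic frequencies of that level; in this class two molecules meet at the saddle point.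

The energy that vibrations keep at absolute zero, the zero-point energy, differs between starting point and saddle point: that difference is added.

A correction of +0.8 kcal/mol leads from 26.4 kcal/mol in electronic energy to 27.2 kcal/mol with zero-point energy.

76 reactions counted for the class: a median correction of +0.8 kcal/mol, four in five between +0.5 kcal/mol and +1.1 kcal/mol.

For a further reaction of the class: its electronic barrier plus 0.8 kcal/mol, margin 0.3 kcal/mol: enough in at least four of five counted reactions.

26.4 kcal/mol plus 0.8 kcal/mol makes 27.2 kcal/mol; computed: 27.2 kcal/mol; the gap, 0.0 kcal/mol, lies inside the margin.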